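`CC(Cl)=[C:6]=[O:7].CO[C:9](C)=[C:4]=O`

Two bonds form, C9-C6 and C4-O7, while C9-C4 drops to a single bond and C6-O7 drops to a single bond. No atom loses a neighbour in this change.

One partner is `CC(Cl)=[C:6]=[O:7]`, a ketene with a methyl group and a chlorine on its end carbon. We can call it the chloro ketene. Its central carbon is C6 and its oxygen is O7. The end carbon has no label and stands outside the list of changing bonds.

The other partner is `CO[C:9](C)=[C:4]=O`, the methoxy ketene. Its end carbon is C9, which carries a methoxy group and a methyl group. Its central carbon is C4, which holds an oxygen of its own with no label.

The two molecules use different parts of the same kind of unit. The chloro ketene reacts across its carbon-oxygen double bond, at C6 and O7. The methoxy ketene reacts across its carbon-carbon double bond, at C9 and C4.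

The product is `CO[C@@:9]1(C)/[C:6](=C(\C)Cl)[O:7][C:4]1=O`. Its ring has four members: three carbons and one oxygen. Reading round it, the atoms are C9, C6, O7 and C4, then back to C9.

C9 keeps the methoxy group and the methyl group, and as a ring carbon it now bears four different groups. C6 carries the old end carbon of the chloro ketene outside the ring, through a double bond, and that carbon still has its methyl group and its chlorine. O7 was a carbonyl oxygen and is now the ring oxygen. C4 stays a carbonyl carbon, with its unlabelled oxygen still on it.

This reaction's class has a card, which rests on 37 reactions of our own computing; each is, as drawn, a [2+2] cycloaddition of two ketenes to a 4-alkylidene beta-lactone (the diketene type), and has a path that joins its two ends; all of them pair two disubstituted ketenes. At ωB97M-V/def2-TZVP//B3LYP-D3(BJ)/def2-SVP in the gas phase, all energies are electronic; a barrier counts from the separated molecules. From 12.7 kcal/mol to 23.3 kcal/mol run the middle eight tenths of the card's barriers; the median of all is 16.9 kcal/mol. How far such an estimate carries, the members show: left out in turn and given the median of the others, they are missed by 3.6 kcal/mol on the mean; for 38% of them the estimate lies within two kcal/mol. Made without this reaction, the estimate is 17.0 kcal/mol. Computed for this reaction itself, the barrier is 13.5 kcal/mol. Against the card's middle eight tenths this barrier lies inside the span. The estimate came out 3.5 kcal/mol too high, a miss about as large as the card's mean error of 3.6 kcal/mol. At the saddle point, C9-C6 measures 1.76 Å to 2.11 Å in eight of ten of the card's reactions, 1.99 Å by the card's estimate and 1.97 Å in the calculation; C4-O7 measures 2.18 Å to 2.48 Å in eight of ten of the card's reactions, 2.35 Å by the card's estimate and 2.38 Å in the calculation. By how far its bonds have changed, this is an early transition state.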